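`CC[n:2]1[n:7][c:5](-c2ccoc2)[o:9][c:1]1=O`

An ethyl group sits on N2 of `CC[n:2]1[n:7][c:5](-c2ccoc2)[o:9][c:1]1=O`. N2 is bonded to N7 and to the carbonyl carbon C1. C5 is bonded to N7 and O9, and it carries a furan ring. O9 links C5 to C1. The central ring of the molecule has five members.

Now the step itself: `CC[n:2]1[n:7][c:5](-c2ccoc2)[o:9][c:1]1=O>>CC[N-:2][N+:7]#[C:5]c1ccoc1.O=[C:1]=[O:9]`. As drawn, from left to right, this step is a loss of carbon dioxide from a 1,3,4-oxadiazol-2(3H)-one to a nitrile imine. Which bonds go? C5-O9 breaks, and N2-C1 breaks. On the right, C1 and O9 leave in carbon dioxide, while N2, N7 and C5 stay with the ethyl group and the furan ring.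

What would you expect from the structures alone? The forecaster judged the delocalized ring to be a stable starting point. It pictured a six-electron pericyclic transition state. It reasoned that the emerging nitrile imine would be a high-energy species with charges on adjacent nitrogens. The furan ring should take up some electron density and lower the barrier a little. For the overall energy, the forecaster thought that carbon dioxide would be very stable. It reasoned that the nitrile imine would be much less stable than the ring. It concluded that the loss of the two ring bonds would be only partly repaid, leaving the step moderately uphill.

So how high is the barrier? First the convention: here the level is ωB97M-V/def2-TZVP//B3LYP-D3(BJ)/def2-SVP in the gas phase, energies are told in electronic energy and a barrier is measured from the reactant at its lowest located minimum, save where something else is named. The calculation gives a 59.5 kcal/mol barrier at ωB97M-V/def2-TZVP//B3LYP-D3(BJ)/def2-SVP in the gas phase, in electronic energy, above the reactant at its lowest located minimum. The blind forecast of 38.0 kcal/mol for the barrier in electronic energy above the reactant at its lowest located minimum at ωB97M-V/def2-TZVP//B3LYP-D3(BJ)/def2-SVP in the gas phase lies 21.5 kcal/mol under the calculated value.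

Does the starting point matter? Count from the other zero and you read a 59.6 kcal/mol barrier at ωB97M-V/def2-TZVP//B3LYP-D3(BJ)/def2-SVP in the gas phase, in electronic energy, above the minimum at the reactant end of the path.

Now the level of theory. Level after level on the same structures (the saddle point and the minima on both sides, from B3LYP-D3(BJ)/def2-SVP), the barrier in electronic energy above the reactant at its lowest located minimum in the gas phase reads 54.1 kcal/mol at B3LYP-D3(BJ)/def2-SVP, 54.1 kcal/mol at B3LYP/6-31G(d), 56.7 kcal/mol at ωB97X-D/6-311+G(d,p), 58.4 kcal/mol at ωB97X-D/def2-TZVP and 59.5 kcal/mol at ωB97M-V/def2-TZVP. What does each step along that line do to the number? Begin with the smallest basis of the hybrids: set against B3LYP-D3(BJ)/def2-SVP, B3LYP/6-31G(d)//B3LYP-D3(BJ)/def2-SVP moves the barrier, counted from the reactant at its lowest located minimum, by 0.0 kcal/mol: the two values count as about the same (this shift includes the effect of dropping the dispersion correction); both barriers are in electronic energy in the gas phase. Turn to the range-separated functional: set against B3LYP-D3(BJ)/def2-SVP, ωB97X-D/6-311+G(d,p)//B3LYP-D3(BJ)/def2-SVP raises the barrier, counted from the reactant at its lowest located minimum, by 2.6 kcal/mol; both barriers are in electronic energy in the gas phase. Change its basis, and set against B3LYP-D3(BJ)/def2-SVP, ωB97X-D/def2-TZVP//B3LYP-D3(BJ)/def2-SVP raises the barrier, counted from the reactant at its lowest located minimum, by 4.3 kcal/mol; both barriers are in electronic energy in the gas phase.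

Last, the medium: at B3LYP-D3(BJ)/def2-SVP, in electronic energy, a conductor-like polarizable continuum model of acetonitrile in place of the gas phase lowers the barrier, counted from the reactant at its lowest located minimum, by 6.2 kcal/mol. Change the model of that solvent, and at B3LYP-D3(BJ)/def2-SVP, in electronic energy, the SMD (solvation model based on density) continuum model of acetonitrile in place of the gas phase lowers the barrier, counted from the reactant at its lowest located minimum, by 5.4 kcal/mol. Move to the other solvent: at B3LYP-D3(BJ)/def2-SVP, in electronic energy, a conductor-like polarizable continuum model of toluene in place of the gas phase lowers the barrier, counted from the reactant at its lowest located minimum, by 3.3 kcal/mol. Its second model completes the set: at B3LYP-D3(BJ)/def2-SVP, in electronic energy, the SMD (solvation model based on density) continuum model of toluene in place of the gas phase lowers the barrier, counted from the reactant at its lowest located minimum, by 2.8 kcal/mol.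

Where does the step lead? The step has a reaction energy of 48.6 kcal/mol at ωB97M-V/def2-TZVP//B3LYP-D3(BJ)/def2-SVP in the gas phase, in electronic energy, between the minima at the two ends of the path. The path also has a reaction energy of 43.0 kcal/mol at B3LYP-D3(BJ)/def2-SVP in the gas phase, in electronic energy, between the minima at the two ends of the path. The products come to a reaction energy of 52.4 kcal/mol at ωB97M-V/def2-TZVP//B3LYP-D3(BJ)/def2-SVP in the gas phase, in electronic energy, between the separate, relaxed molecules of the two sides. The blind forecast of 14.0 kcal/mol for the reaction energy in electronic energy between the separate, relaxed molecules of the two sides at ωB97M-V/def2-TZVP//B3LYP-D3(BJ)/def2-SVP in the gas phase lies 38.4 kcal/mol under the calculated value.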